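`CC(=O)O[C:4]1=[C:9](C)[CH2:7]C[CH2:8]1>>CC(=O)O[C:4]1=[CH:8]C[CH:7]=[C:9]1C.[H][H]`

`CC(=O)N(C)[C:4]1=[C:9](C)[CH2:7]C[CH2:8]1>>CC(=O)N(C)[C:4]1=[CH:8]C[CH:7]=[C:9]1C.[H][H]`

The pair shown is made of two reactions of a single class: each time, from left to right as drawn, a loss of dihydrogen from a five-membered ring (a 1,4-elimination across the ring).

Same in both members: a five-membered carbon ring made of C4, C9, C7, C8 and one unlabelled methylene carbon between C7 and C8, with a methyl group on C9. The left-hand side of each reaction is one molecule, whose ring has a single double bond, C9-C4, with H7 on C7 and H8 on C8. The right-hand side is two molecules: the ring, now with two double bonds, and dihydrogen. The H7-H8 bond forms, H7-C7 breaks and C8-H8 breaks. In the ring, C7-C9 rises to a double bond, C4-C8 rises to a double bond, and C9-C4 drops to a single bond; these changes are the same for both members.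

The one group changed is the substituent on C4. In the acetoxy member, an acetyl group is bound through oxygen to C4; in the acetyl(methyl)amino member, a nitrogen on C4 carries an acetyl group and a methyl group. On both sides that group sits directly on C4, an atom whose ring bonds change. C4 is next to C8, which gives up H8, and C7, which gives up H7, lies two ring bonds from C4 by way of C9.

A difference of 1.0 kcal/mol or less is too close to call; above that, the lower reaction energy is the more negative or less positive one; right-hand side less left-hand side, taken between the separate, relaxed molecules of the two sides: that is either member's reaction energy; the four reaction energies are electronic energies, computed for the gas phase; the same structures, those optimised at B3LYP-D3(BJ)/def2-SVP, are used at both levels.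

The reaction energies at B3LYP-D3(BJ)/def2-SVP are 32.7 kcal/mol (the acetoxy member) and 34.0 kcal/mol (the acetyl(methyl)amino member); the two differ by 1.3 kcal/mol, with the acetoxy member the lower.

At B3LYP-D3(BJ)/def2-TZVP the reaction energy of the acetoxy member is 30.6 kcal/mol and that of the acetyl(methyl)amino member 31.3 kcal/mol; with a difference of 0.7 kcal/mol no lower member is named.

The difference, the acetyl(methyl)amino member's reaction energy less the acetoxy member's, is itself a reaction energy: that of a formal exchange, the acetyl(methyl)amino member's reaction run forwards and the acetoxy member's run backwards.

From B3LYP-D3(BJ)/def2-SVP to B3LYP-D3(BJ)/def2-TZVP, -2.1 kcal/mol is the shift of the acetoxy member's reaction energy and -2.7 kcal/mol that of the acetyl(methyl)amino member's; that takes the difference from +1.3 kcal/mol to +0.7 kcal/mol: a change of 0.6 kcal/mol.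

For 247 counted pairs from 215 reactions of the class, a reaction energy shifts by 1.0 kcal/mol in the median, a difference by 0.1 kcal/mol (sizes only); eight in ten differences change by 0.2 kcal/mol at most; a lower member is named at B3LYP-D3(BJ)/def2-SVP in 97 pairs; at B3LYP-D3(BJ)/def2-TZVP that member stays lower in 93, gives way in none, and the call is too close in 4; the pairs counted for the class include this pair.

In the case of one more pair from this class, estimate the difference at B3LYP-D3(BJ)/def2-TZVP by the one at B3LYP-D3(BJ)/def2-SVP; eight times out of ten the two lie within 0.2 kcal/mol; of the 97 ranked pairs the ranking survives in 93; single reaction energies are shifted at least twice as much, 1.0 kcal/mol against 0.1 kcal/mol in the median; the 0.2 kcal/mol reflects how the differences scatter, not how accurate either level is.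

Held against that rule, this pair's difference changes by 0.6 kcal/mol, outside the rule's 0.2 kcal/mol; and a ranking is possible at B3LYP-D3(BJ)/def2-SVP (the acetoxy member lower) but not at B3LYP-D3(BJ)/def2-TZVP.

How often such an estimate holds was counted on some computed cases of the class; for further cases it may hold less often.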